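The bonds to be made and broken are read off the atom labels of the reaction as drawn: `C[C:6]#[N+:4][S-:8].C[C:1](C)=[CH:3]CC#N>>C[C:6]1=[N:4][S:8][C@H:3](CC#N)[C:1]1(C)C`. The step drawn here, read from left to right, is a 1,3-dipolar cycloaddition of a nitrile sulfide to an alkene. On the left stand two molecules. In the nitrile sulfide `C[C:6]#[N+:4][S-:8]`, C6 carries a methyl group and a triple bond to N4; N4 bears a formal positive charge, and S8, bonded to N4, a formal negative charge. In the alkene `C[C:1](C)=[CH:3]CC#N`, a double bond joins C1 and C3; C1 carries two methyl groups, and C3 carries one hydrogen and a methylene end that leads to the cyano group. On the right stands one molecule, `C[C:6]1=[N:4][S:8][C@H:3](CC#N)[C:1]1(C)C`, a five-membered ring with no formal charge. Two bonds form: C6-C1 joins the methyl-bearing carbon of the nitrile sulfide to the dimethyl-substituted alkene carbon, and S8-C3 joins the sulfur end to the alkene carbon with the cyano-bearing side chain. No bond is broken outright. C6-N4, triple on the left, is drawn double on the right, and C1-C3 drops to a single bond. C3 becomes a stereocentre, drawn with one configuration. The geometries come from B3LYP-D3(BJ)/def2-SVP and stay the same at both levels; the comparison is of electronic energies in the gas phase; each reaction energy is taken between the separate, relaxed molecules of the two sides. At M06-2X/def2-TZVP this step's reaction energy is -43.4 kcal/mol; at ωB97M-V/def2-TZVP it is -49.2 kcal/mol; that is a shift of -5.8 kcal/mol. In this class, with 792 steps counted, the same change of level shifts the reaction energy by -6.0 kcal/mol in the median, by -6.6 kcal/mol to -5.3 kcal/mol in eight of ten; this step is among those counted and lies inside that span. As to a further step of the class, the estimate of the reaction energy at ωB97M-V/def2-TZVP is the value at M06-2X/def2-TZVP less 6.0 kcal/mol, allowing 0.7 kcal/mol, as far as that span reaches from the median; it is the shift's spread that the margin measures: how near either level comes to the true value is another matter. This step by the rule: -43.4 kcal/mol less 6.0 kcal/mol comes to -49.4 kcal/mol, against -49.2 kcal/mol at ωB97M-V/def2-TZVP; the difference, 0.2 kcal/mol, is inside the margin.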